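`FC(F)[C:8](=[CH2:3])[N-:2][N+:6]#[C:9]c1ccccc1>>FC(F)[C:8]1=[N:2][N:6]=[C:9](c2ccccc2)[CH2:3]1`

`c1ccc([C:9]#[N+:6][N-:2][C:8](C2CC2)=[CH2:3])cc1>>c1ccc([C:9]2=[N:6][N:2]=[C:8](C3CC3)[CH2:3]2)cc1`

The pair shown is made of two reactions of a single class: each time, from left to right as drawn, a 1,5-electrocyclisation of an N-vinyl nitrile imine.

The single change between the two structures is the group on C8: the difluoromethyl member carries a difluoromethyl group there, the cyclopropyl member a cyclopropyl group. On the left-hand side of each reaction stands an open chain: a methylene end, C3, double-bonded to C8; C8 bonded to N2; N2 bonded to N6; and N6 triple-bonded to C9, which bears a phenyl ring. N2 is drawn with a negative formal charge and N6 with a positive one. On the right-hand side of each reaction stands a neutral five-membered ring with two adjacent nitrogen atoms. The bond that the right-hand side has and the left-hand side has not is C9-C3, which closes the ring between the two ends of the chain. N2-C8 rises to a double bond. C8-C3 drops to a single bond, and C9-N6, triple on the left, is a double bond on the right. No pair of atoms bonded on the left-hand side is parted on the right-hand side: what is gone is one bond of each multiple bond, along with the two formal charges. The varied group stands on C8 on both sides, directly on an atom whose bonds change; on the right-hand side that atom is a ring member, next to C3 and N2, and the group lies outside the ring.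

The same structures, those optimised in the gas phase, are used in both media; lower means further towards the negative; at 1.0 kcal/mol or less apart, two reaction energies are too close to call; the four reaction energies are electronic energies, computed at B3LYP-D3(BJ)/def2-SVP; a reaction energy is, for both members, the difference between the reactant and the product, each at its lowest located minimum, left-hand side subtracted from right-hand side. The difluoromethyl member has a reaction energy of -38.7 kcal/mol in the gas phase, the cyclopropyl member one of -40.4 kcal/mol, so that the cyclopropyl member lies 1.7 kcal/mol lower. In a conductor-like polarizable continuum model of acetonitrile, -41.7 kcal/mol is computed as the reaction energy of the difluoromethyl member, -44.4 kcal/mol as that of the cyclopropyl member: a difference of 2.7 kcal/mol, and the cyclopropyl member lies lower. The cyclopropyl member's reaction energy less the difluoromethyl member's equals the energy of an exchange on paper, in which the cyclopropyl member's reaction runs forwards and the difluoromethyl member's backwards. The difluoromethyl member's reaction energy shifts by -3.0 kcal/mol between the gas phase and the conductor-like model of acetonitrile; the cyclopropyl member's shifts by -4.0 kcal/mol: the difference goes from -1.7 kcal/mol to -2.7 kcal/mol, a change of 1.0 kcal/mol. The count for this class covers 86 pairs built from 59 reactions: this change of medium shifts a reaction energy by 3.5 kcal/mol and the difference within a pair by 0.5 kcal/mol, median sizes; in eight pairs out of ten the difference changes by at most 1.0 kcal/mol; of 54 pairs with a lower member in the gas phase, that member is still the lower in the conductor-like model of acetonitrile in 44, the other one in none, and the call is too close in 10; this pair is one of the pairs counted for the class. If a pair is a new one of this class, carry the difference in the gas phase over unchanged; eight times out of ten the difference in the conductor-like model of acetonitrile lies within 1.0 kcal/mol of that; the ranking is kept in 44 of 54 ranked pairs; a difference changes by 0.5 kcal/mol in the median, a reaction energy on its own shifts by 3.5 kcal/mol: at least twice as much; whether the continuum model is right in itself, these counts do not say. This pair's own difference changes by 1.0 kcal/mol between the two settings, within the rule's 1.0 kcal/mol; the ranking is the same both times: the cyclopropyl member lies lower in the gas phase and in the conductor-like model of acetonitrile.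

How often such an estimate holds was counted on some computed cases of the class; for further cases it may hold less often.

On the same geometries the more reliable ωB97M-V/def2-TZVP gives gas-phase reaction energies of -50.5 kcal/mol for the difluoromethyl member and -51.6 kcal/mol for the cyclopropyl member.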